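Let us start at the reactant end of the path, with the ring closed and every bond of the drawing in place. The reaction as drawn is `COC(=O)[C:4]1=[C:1](c2ccc([N+](=O)[O-])cc2)[O:2][C:5](=[O:6])[C:9]1=[O:8]>>COC(=O)[C:4]([C:1](c1ccc([N+](=O)[O-])cc1)=[O:2])=[C:9]=[O:8].[C-:5]#[O+:6]`. The step drawn here, read from left to right, is a loss of carbon monoxide from a furan-2,3-dione to an alpha-oxoketene.

So what do we have on the board? On the left is a five-membered ring made of C1, O2, C5, C9 and C4. C1 carries the nitrophenyl group, C4 carries the ester group, and these two carbons share the double bond of the ring. C5 and C9 are neighbouring carbonyl carbons, with O6 on C5 and O8 on C9. O2 is the ring oxygen and links C1 to C5. C5 has three neighbours: O2, C9 and O6.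

Now we read across the arrow. Two bonds break, O2-C5 and C5-C9, and both belong to C5. C5 leaves with O6 as carbon monoxide, with C5-O6 rising to a triple bond, and the ring becomes an open chain. On the right, O2 sits on C1 as a ketone oxygen, so O2-C1 rises to a double bond. C4-C1 drops to a single bond. C9-C4 rises to a double bond, and C9 with O8 forms the ketene end, on the same carbon chain as the ester group.

We want energies and bond orders along the way, so we fix our terms. Unless something else is named, an energy here is an electronic energy at B3LYP-D3(BJ)/def2-SVP in the gas phase, and a barrier is counted from the minimum at the reactant end of the path. The bond orders are of Wiberg's kind, in the IAO basis and the charges are IAO charges.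

We keep our eyes on C5 and its two ring bonds, O2-C5 and C5-C9. 23% into the stretch of the path in which the bonds change, the electronic energy at B3LYP-D3(BJ)/def2-SVP in the gas phase stands at 22.0 kcal/mol above the minimum at the reactant end of the path; O2-C5 is 1.80 Å long (bond order 0.50), C5-C9 is 1.75 Å long (0.71).

Do O2-C5 and C5-C9 break together, or one after the other? Along the path O2-C5 changes before C5-C9. O2-C5 is half changed at 25% of the stretch of the path in which the bonds change, and C5-C9 is half changed at 42% of that stretch. The path has a single stage.

How high is the barrier to losing C5 and O6? The calculation gives a 29.4 kcal/mol barrier in electronic energy above the minimum at the reactant end of the path at B3LYP-D3(BJ)/def2-SVP in the gas phase. Beside it stands a 26.5 kcal/mol barrier in electronic energy above the minimum at the reactant end of the path at ωB97M-V/def2-TZVP//B3LYP-D3(BJ)/def2-SVP in the gas phase.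

And where on the path does the transition state lie? The transition state comes at 48% of the stretch of the path in which the bonds change. Judged by how far the bond changes have come, the transition state is late.

Back to O2-C5 and C5-C9 at the next point we pick. 50% into the stretch of the path in which the bonds change, the electronic energy at B3LYP-D3(BJ)/def2-SVP in the gas phase stands at 29.3 kcal/mol above the minimum at the reactant end of the path; O2-C5 is 2.10 Å long (bond order 0.22), C5-C9 is 2.09 Å long (0.34).

The point at 50% of that stretch is not the path's end: its energy stands 12.3 kcal/mol above the minimum at the product end of the path. The step as a whole carries a reaction energy of 17.0 kcal/mol in electronic energy between the minima at the two ends of the path at B3LYP-D3(BJ)/def2-SVP in the gas phase. With the geometries unchanged, a better level, ωB97M-V/def2-TZVP, gives this step a reaction energy of +8.0 kcal/mol.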